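In `C=C/[CH:4]=[N+:2](/C)[O-:9]`, C4 carries a vinyl group and a hydrogen, and its neighbour N2 carries a methyl group and O9; N2 bears the formal positive charge and O9 the negative one. In `CC/[CH:3]=[CH:7]/C=O`, C3 carries an ethyl group and C7 carries a formyl group. The drawn product is `C=C[C@H:4]1[N:2](C)[O:9][C@@H:7](C=O)[C@@H:3]1CC`. Two bonds form, C4-C3 and O9-C7, so a five-membered ring closes through C4, N2, O9, C7 and C3. C4-N2 drops to a single bond, and C3-C7 drops to a single bond. The step drawn here, read from left to right, is a 1,3-dipolar cycloaddition of a nitrone to an alkene.

The saddle point and the minima on both sides were optimised at B3LYP-D3(BJ)/def2-SVP, and every other level in this discussion is a single point on those geometries. At the saddle point the reacting atoms form a ring of five atoms, and its shape is exo, with the formyl group s-cis to the reacting C3-C7 double bond. How high is this barrier? How far does its value differ from level to level, and in which direction? Unless something else is named, an energy here is an electronic energy at B3LYP-D3(BJ)/def2-SVP in the gas phase and a barrier is counted from the separated molecules.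

The levels are taken here one functional after another, and within a functional one basis set after another. With B3LYP-D3(BJ)/def2-SVP as the reference, B3LYP/6-31G(d)//B3LYP-D3(BJ)/def2-SVP gives a barrier, counted from the separated molecules, that is 9.2 kcal/mol higher, in electronic energy in the gas phase. The next single point keeps the basis set of the geometry's level. With B3LYP-D3(BJ)/def2-SVP as the reference, B3LYP/def2-SVP//B3LYP-D3(BJ)/def2-SVP gives a barrier, counted from the separated molecules, that is 9.5 kcal/mol higher, in electronic energy in the gas phase. Then comes a single point with another functional and another basis set. With B3LYP-D3(BJ)/def2-SVP as the reference, PBE0-D3(BJ)/def2-TZVP//B3LYP-D3(BJ)/def2-SVP gives a barrier, counted from the separated molecules, that is 3.7 kcal/mol higher, in electronic energy in the gas phase. The final two single points share one functional, and the first of this pair again keeps the basis set of the geometry's level. With B3LYP-D3(BJ)/def2-SVP as the reference, ωB97X-D/def2-SVP//B3LYP-D3(BJ)/def2-SVP moves the barrier, counted from the separated molecules, by no more than 0.7 kcal/mol, in electronic energy in the gas phase: the two values count as about the same. The second of the pair takes the basis set of the single point before the pair. With B3LYP-D3(BJ)/def2-SVP as the reference, ωB97X-D/def2-TZVP//B3LYP-D3(BJ)/def2-SVP gives a barrier, counted from the separated molecules, that is 6.9 kcal/mol higher, in electronic energy in the gas phase.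

What, then, is the height of this one saddle point at each level, in the same order? With the saddle point and the minima on both sides kept as optimised at B3LYP-D3(BJ)/def2-SVP, the barrier in electronic energy above the separated molecules in the gas phase comes to 11.1 kcal/mol at B3LYP-D3(BJ)/def2-SVP, 20.3 kcal/mol at B3LYP/6-31G(d), 20.6 kcal/mol at B3LYP/def2-SVP, 14.8 kcal/mol at PBE0-D3(BJ)/def2-TZVP, 11.8 kcal/mol at ωB97X-D/def2-SVP and 18.0 kcal/mol at ωB97X-D/def2-TZVP.

The two ends of the path remain, and the question is the same: how far does the reaction energy differ from level to level? For the step from the two reactants to the drawn product, the calculation arrives at a reaction energy of -20.2 kcal/mol in electronic energy between the separate, relaxed molecules of the two sides at B3LYP-D3(BJ)/def2-SVP in the gas phase. The series of single points opens with a reaction energy of -13.0 kcal/mol in electronic energy between the separate, relaxed molecules of the two sides at B3LYP/6-31G(d)//B3LYP-D3(BJ)/def2-SVP in the gas phase. Next comes a reaction energy of -11.6 kcal/mol in electronic energy between the separate, relaxed molecules of the two sides at B3LYP/def2-SVP//B3LYP-D3(BJ)/def2-SVP in the gas phase. The third single point brings a reaction energy of -22.2 kcal/mol in electronic energy between the separate, relaxed molecules of the two sides at PBE0-D3(BJ)/def2-TZVP//B3LYP-D3(BJ)/def2-SVP in the gas phase. The fourth brings a reaction energy of -29.2 kcal/mol in electronic energy between the separate, relaxed molecules of the two sides at ωB97X-D/def2-SVP//B3LYP-D3(BJ)/def2-SVP in the gas phase. The series closes with a reaction energy of -22.7 kcal/mol in electronic energy between the separate, relaxed molecules of the two sides at ωB97X-D/def2-TZVP//B3LYP-D3(BJ)/def2-SVP in the gas phase.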